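`C[B:6](c1ccccc1)[CH2:1][C:4]#[N:5]`

As drawn, the boron atom B6 in `C[B:6]([CH2:1][C:4]#[N:5])c1ccccc1` carries three groups: a methyl group, a phenyl ring and a cyanomethyl group bound through its methylene carbon C1. C1 is joined to the nitrile carbon C4, and C4 to the nitrile nitrogen N5. The step under discussion is `C[B:6](c1ccccc1)[CH2:1][C:4]#[N:5]>>C[B:6](c1ccccc1)[N:5]=[C:4]=[CH2:1]`. B6-N5 forms and B6-C1 breaks, while C1-C4 rises to a double bond. C4-N5, a triple bond in the reactant, is drawn double in the product. The second member, `C[B:6]([CH2:1][C:4]#[N:5])c1ccc([N+](=O)[O-])cc1`, differs in one place: its ring bears a nitro group para to the ring carbon bonded to B6. The varied group therefore stands on an atom at which one bond forms and one breaks, and the nitro group itself sits across the ring from that atom.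

From the structures alone, the forecaster reasoned that the nitro group would drain density from the ring carbon attached to B6. It expected that boron to accept the lone pair of N5 more readily at the transition state. The forecaster also reasoned that the ring would give π density to the empty p orbital of boron in the reactant. Part of that stabilisation would be given up on the way to the transition state. Phenyl was thought to have more to give up there than 4-nitrophenyl. The forecaster concluded that the 4-nitrophenyl member would have the lower barrier. It reasoned that the para position of the nitro group would limit the size of the gap.

Unless something else is named, barriers are counted from the reactant at its lowest located minimum and given in electronic energy, in the gas phase, at ωB97M-V/def2-TZVP//B3LYP-D3(BJ)/def2-SVP. On the direction of the effect, the blind forecast that the 4-nitrophenyl member would have the lower barrier holds: the barrier in electronic energy above the reactant at its lowest located minimum at ωB97M-V/def2-TZVP//B3LYP-D3(BJ)/def2-SVP in the gas phase for the phenyl member, 27.1 kcal/mol, is higher than that for the 4-nitrophenyl member, 25.0 kcal/mol. On its size, the blind forecast of 1.5 kcal/mol for the gap by which the 4-nitrophenyl member would lie below the other, both barriers taken in electronic energy above the reactant at its lowest located minimum at ωB97M-V/def2-TZVP//B3LYP-D3(BJ)/def2-SVP in the gas phase, came out 0.6 kcal/mol too small, which counts as a hit. Read from one member to the other, the barrier in electronic energy above the reactant at its lowest located minimum at ωB97M-V/def2-TZVP//B3LYP-D3(BJ)/def2-SVP in the gas phase of the phenyl member lies 2.1 kcal/mol above that of the 4-nitrophenyl member.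

The transition states come next. Bond orders are Wiberg bond orders in the IAO basis and charges are IAO charges, at B3LYP-D3(BJ)/def2-SVP. The varied group stands on B6, and the two bonds to ask about are B6-N5 and then B6-C1. For these bonds and the atoms at their ends, the two members are about the same in the B6-N5 distance, the B6-C1 distance, the charge on B6, the charge on C1 and the charge on N5, all at the transition state. Along the path, the transition state is central in both members.

The phenyl member ends at `C=C=NB(C)c1ccccc1` and the 4-nitrophenyl member at `C=C=NB(C)c1ccc([N+](=O)[O-])cc1`. For these end points, the reaction energy in electronic energy between the reactant and the product, each at its lowest located minimum at ωB97M-V/def2-TZVP//B3LYP-D3(BJ)/def2-SVP in the gas phase for the phenyl member, -0.4 kcal/mol, is higher than that for the 4-nitrophenyl member, -1.8 kcal/mol. For comparison with the barriers above, the barrier in electronic energy above the reactant at its lowest located minimum at B3LYP-D3(BJ)/def2-SVP in the gas phase for the phenyl member, 27.8 kcal/mol, is higher than that for the 4-nitrophenyl member, 25.4 kcal/mol.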